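Which bonds have to be made and broken in `C[C:7]([CH3:3])=[CH:4][C-:5](C)[N+:8]#[C:1]c1cccc(C#N)c1>>C[C:7](=[CH2:3])/[CH:4]=[C:5](C)\[N:8]=[CH:1]\c1cccc(C#N)c1`? H3-C1 forms and H3-C3 breaks, as H3 passes from C3 to C1.

The step drawn here, read from left to right, is a [1,6] shift of hydrogen from a methyl group, cis to the dipole on the far carbon of the vinyl group, to the nitrile carbon of a C-vinyl nitrile ylide, giving a 2-azatriene.

What sits at the reacting atoms in the ylide? C3 is the carbon of a methyl group on C7, and it bears H3 and two further hydrogens. C7 carries a second methyl group and is double-bonded to C4, which bears one hydrogen. C5 is bonded to C4 and N8, carries a methyl group and is drawn with a formal negative charge. N8 is drawn with a formal positive charge and a triple bond to C1. C1 carries an aryl group with a cyano group meta to the point of attachment.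

Which bonds of the carbon chain change as drawn? C3-C7 rises to a double bond, C7-C4 drops to a single bond, and C4-C5 rises to a double bond.

What does the product look like at these atoms? C3 is a methylene end with two hydrogens. C1 bears the former H3 and the aryl group, and the carbon-nitrogen triple bond of the ylide stands here as a double bond. Neither C5 nor N8 bears a formal charge in the product.

Each barrier stands above the reactant at its lowest located minimum; barriers are told in electronic energy, at B3LYP-D3(BJ)/def2-SVP; the structures are the gas-phase ones throughout, and a solvent model is laid on them in single-point calculations.

This step's barrier stands at 10.6 kcal/mol in the gas phase and at 11.3 kcal/mol in a conductor-like polarizable continuum model of toluene: the change of medium shifts the barrier by +0.7 kcal/mol.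

In the class as counted, 166 steps, a median shift of +0.6 kcal/mol is found, and a span of +0.4 kcal/mol to +0.8 kcal/mol for eight of ten; this step belongs to those counted and lies within that span.

When a further step of the class is taken up, the barrier in the conductor-like model of toluene is estimated as the one in the gas phase plus 0.6 kcal/mol, plus or minus 0.2 kcal/mol, the span's greatest distance from the median; the margin takes up the spread of the shift: how near a continuum model comes to a real solvent is another matter.

On the present step 10.6 kcal/mol plus 0.6 kcal/mol comes out at 11.2 kcal/mol, and the calculation in the conductor-like model of toluene has 11.3 kcal/mol, a distance of 0.1 kcal/mol, inside the margin; with nothing added the gap would be 0.7 kcal/mol.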